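Come with me to the reactant end of the path, where you have two separate molecules and every bond is as drawn. Here is the step on the board: `COC(=O)C[N+:7](=[CH2:5])[O-:8].CS(=O)(=O)[C:3](C)=[CH2:1]>>COC(=O)C[N:7]1[CH2:5][CH2:1][C@@:3](C)(S(C)(=O)=O)[O:8]1`. The step drawn here, read from left to right, is a 1,3-dipolar cycloaddition of a nitrone to an alkene.

Read the left side atom by atom. In the nitrone, `[CH2:5]=[N+:7]([O-:8])CC(=O)OC`, the central nitrogen N7 carries a formal positive charge. It has a double bond to the methylene carbon C5, a single bond to O8, which carries the formal negative charge, and a third bond to a methylene group that leads on to the methyl ester. In the alkene, `[CH2:1]=[C:3](C)S(C)(=O)=O`, you see a double bond between the terminal carbon C1 and C3, and C3 bears a methyl group and the methylsulfonyl group.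

Now read the right side. You find a ring of five atoms: N7, C5, C1, C3 and O8, in that order, with O8 joined back to N7. Two new bonds close this ring: C5-C1 forms and O8-C3 forms. C5-N7 drops to a single bond, and C1-C3 drops to a single bond. The methyl group and the methylsulfonyl group stay on C3, and the ester arm stays on N7. This path is the exo one, with the methylsulfonyl group as the reference group.

Three things are open for you: where the transition state lies, how high it stands, and how far the forming bonds have changed there. You need two conventions for the walk. Here the level is B3LYP-D3(BJ)/def2-SVP in the gas phase, energies are told in electronic energy and a barrier is measured from the complex of the two partners, save where something else is named. The charges are IAO charges and the bond orders are of Wiberg's kind, in the IAO basis.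

Watch the atom pairs C5-C1 and O8-C3: 25% of the way along the stretch of the path in which the bonds change, the electronic energy at B3LYP-D3(BJ)/def2-SVP in the gas phase lies 7.8 kcal/mol above the complex of the two partners; C5-C1 measures 2.40 Å (bond order 0.18), O8-C3 measures 2.35 Å (0.14).

Where does the transition state lie? The transition state lies at 44% of the stretch of the path in which the bonds change.

How high does it stand? The climb comes out as a 10.6 kcal/mol barrier above the complex of the two partners, in electronic energy at B3LYP-D3(BJ)/def2-SVP in the gas phase. Right beside it stands a 14.5 kcal/mol barrier above the complex of the two partners, in electronic energy at ωB97M-V/def2-TZVP//B3LYP-D3(BJ)/def2-SVP in the gas phase.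

How far have the two forming bonds changed at the transition state? The two forming bonds have made 36% of their change in bond order at the transition state, on average: by that measure (under 40% early, over 60% late) it is early; where it lies on the way, in per cent of the stretch, is another measure. Along the path the bonds change in one stage.

What do C5-C1 and O8-C3 look like near the close of that stretch? 99% of the way along the stretch of the path in which the bonds change, the electronic energy at B3LYP-D3(BJ)/def2-SVP in the gas phase lies 22.0 kcal/mol below the complex of the two partners; C5-C1 measures 1.56 Å (bond order 0.97), O8-C3 measures 1.55 Å (0.87). Mind you, at 99% of that stretch the path is not yet at its end: the energy there lies 6.7 kcal/mol above the minimum at the product end of the path. For the whole step the calculation gives a reaction energy of -28.7 kcal/mol between the minima at the two ends of the path, in electronic energy at B3LYP-D3(BJ)/def2-SVP in the gas phase.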